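`C[C:5]1(C)[C:3](=O)[CH:2]=[C:1]1C=O`

Two methyl groups sit on C5, a formyl group sits on C1 and a ketone oxygen sits on C3 in `C[C:5]1(C)[C:3](=O)[CH:2]=[C:1]1C=O>>C[C:5](C)=[C:1](C=O)[CH:2]=[C:3]=O`. C2, between C1 and C3, carries one hydrogen. The reactant is a four-membered ring.

Which bonds change? C3-C5 breaks. C3-C2 rises to a double bond, C1-C5 rises to a double bond, and C2-C1 drops to a single bond. On the right, C3 is the middle carbon of a ketene, joined by double bonds to C2 and to oxygen. As drawn, from left to right, this step is an electrocyclic ring opening of a cyclobutenone to a vinylketene.

What should this step cost, and what should it return? The forecaster reasoned that the ketone would weaken the breaking bond. It expected the two methyl groups to lower the barrier, since they would stabilise the developing double bond. The formyl group was thought to help as well, through conjugation that would develop on the way to the product. The forecaster judged that the gain from opening the ring would roughly cancel the cost of making a ketene. It thought that conjugation and the substituted alkene would leave the energy near balance and slightly uphill.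

How high is the barrier in the calculation? The level is ωB97M-V/def2-TZVP//B3LYP-D3(BJ)/def2-SVP in the gas phase and the energies are given in electronic energy, unless something else is named; a barrier is counted from the reactant at its lowest located minimum. The calculation gives a barrier of 31.5 kcal/mol in electronic energy above the reactant at its lowest located minimum at ωB97M-V/def2-TZVP//B3LYP-D3(BJ)/def2-SVP in the gas phase. The blind forecast of 27.0 kcal/mol for the barrier in electronic energy above the reactant at its lowest located minimum at ωB97M-V/def2-TZVP//B3LYP-D3(BJ)/def2-SVP in the gas phase lies 4.5 kcal/mol under the calculated value.

Does it matter where the count starts? The path's own end gives a barrier of 31.5 kcal/mol in electronic energy above the minimum at the reactant end of the path at ωB97M-V/def2-TZVP//B3LYP-D3(BJ)/def2-SVP in the gas phase.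

What does a change of method do at the same saddle point? With the saddle point and the minima on both sides kept as optimised at B3LYP-D3(BJ)/def2-SVP, the barrier in electronic energy above the reactant at its lowest located minimum in the gas phase comes to 27.5 kcal/mol at B3LYP-D3(BJ)/def2-SVP, 26.4 kcal/mol at B3LYP-D3(BJ)/def2-TZVP, 33.0 kcal/mol at ωB97X-D/def2-SVP and 31.5 kcal/mol at ωB97M-V/def2-TZVP. In electronic energy in the gas phase, the change from B3LYP-D3(BJ)/def2-SVP to ωB97X-D/def2-SVP//B3LYP-D3(BJ)/def2-SVP raises the barrier, counted from the reactant at its lowest located minimum, by 5.5 kcal/mol.

Where does the step lead? The path ends with a -1.0 kcal/mol reaction energy in electronic energy between the minima at the two ends of the path at ωB97M-V/def2-TZVP//B3LYP-D3(BJ)/def2-SVP in the gas phase. The geometry's own method has a -5.1 kcal/mol reaction energy in electronic energy between the minima at the two ends of the path at B3LYP-D3(BJ)/def2-SVP in the gas phase. The two sides show a -6.9 kcal/mol reaction energy in electronic energy between the separate, relaxed molecules of the two sides at ωB97M-V/def2-TZVP//B3LYP-D3(BJ)/def2-SVP in the gas phase. The blind forecast of 2.0 kcal/mol for the reaction energy in electronic energy between the separate, relaxed molecules of the two sides at ωB97M-V/def2-TZVP//B3LYP-D3(BJ)/def2-SVP in the gas phase lies 8.9 kcal/mol over the calculated value.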